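`[CH:8]#[N+:6][CH2-:4].c1cc([C:5]#[CH:1])co1`

Student: When a 4-nitrophenyl group takes the place of the hydrogen on C8, what happens at the transition state?

Tutor: Which of the two new bonds responds to that swap, the one at the substituted atom or the one at the other end? Start from the drawing of the hydrogen member: `[CH:8]#[N+:6][CH2-:4].c1cc([C:5]#[CH:1])co1>>c1cc([C:5]2=[CH:1][CH2:4][N:6]=[CH:8]2)co1`. Here `[CH:8]#[N+:6][CH2-:4]` meets `[CH:1]#[C:5]c1ccoc1`, and the chain C8, N6, C4 adds across the triple bond C5-C1, which carries the furan ring. Two bonds form, C8-C5 and C4-C1, the triple bond C8-N6 drops to a double bond, and C5-C1 is a double bond in the product `C1=NCC=C1c1ccoc1`. That product carries a new five-membered ring.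

The other member differs in one place: `[CH2-:4][N+:6]#[C:8]c1ccc([N+](=O)[O-])cc1` has the 4-nitrophenyl group where the first has hydrogen. That group stands on C8, an atom that gains a bond. The furan-bearing molecule stays the same. Two things are open. How high is each barrier? And does the bond at C8 respond, the bond at C4, or both?

For the energies, unless something else is named, an energy here is an electronic energy at ωB97M-V/def2-TZVP on geometries from B3LYP-D3(BJ)/def2-SVP in the gas phase, and a barrier is counted from the separated molecules. In the calculation, going from the hydrogen member to the 4-nitrophenyl member lowers the barrier in electronic energy above the separated molecules at ωB97M-V/def2-TZVP//B3LYP-D3(BJ)/def2-SVP in the gas phase by 1.2 kcal/mol, from 9.6 kcal/mol to 8.4 kcal/mol. The same pair also comes with a second comparison: the barrier in electronic energy above the separated molecules at B3LYP-D3(BJ)/def2-SVP in the gas phase for the hydrogen member, 7.4 kcal/mol, is higher than that for the 4-nitrophenyl member, 3.2 kcal/mol.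

Now the two transition states, one bond at a time. The group stands on C8, and the bond to ask about next is C8-C5. How long is it? In the optimised structures, C8-C5 at the transition state of the 4-nitrophenyl member, 2.58 Å, is longer than that bond at the transition state of the hydrogen member, 2.50 Å. How far has it come? A word on the measure: bond orders are Wiberg bond orders in the IAO basis, at B3LYP-D3(BJ)/def2-SVP. Measured that way, the share of its change in bond order that C8-C5 has made at the transition state of the 4-nitrophenyl member, 12%, is smaller than that at the transition state of the hydrogen member, 18%.

Then comes C4-C1, at the other end of the chain. Computed, C4-C1 at the transition state of the 4-nitrophenyl member, 2.35 Å, is shorter than that bond at the transition state of the hydrogen member, 2.41 Å. And its share of the change? Here the finding is that the share of its change in bond order that C4-C1 has made at the transition state of the hydrogen member, 22%, and that at the transition state of the 4-nitrophenyl member, 25%, are about the same.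

Each structure also sets its two distances against each other: C8-C5 at the transition state of the hydrogen member, 2.50 Å, is longer than C4-C1, 2.41 Å, while C4-C1 at the transition state of the 4-nitrophenyl member, 2.35 Å, is shorter than C8-C5, 2.58 Å. Where on the path do these saddle points stand? The transition state is early in both members. The step ends in the products, and there the reaction energy in electronic energy between the separate, relaxed molecules of the two sides at ωB97M-V/def2-TZVP//B3LYP-D3(BJ)/def2-SVP in the gas phase for the 4-nitrophenyl member, -96.7 kcal/mol, is lower than that for the hydrogen member, -95.4 kcal/mol.

Does the barrier go along with the C4-C1 distance in this pair?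

In this pair the lower barrier in electronic energy above the separated molecules at ωB97M-V/def2-TZVP//B3LYP-D3(BJ)/def2-SVP in the gas phase goes with the shorter C4-C1 distance at the transition state.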